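`C/[CH:8]=[C:3](/C)N.[H]/N=[C:6](\C)[NH2:2]`

Which of the bonds C6-C8, N2-C3, C6-N2 and C3-C8 are made, and which are broken, in `C/[CH:8]=[C:3](/C)N.[H]/N=[C:6](\C)[NH2:2]>>[H]/N=[C:6](\C)[CH:8](C)[C:3](C)(N)[NH2:2]`?

Sorted by what happens to the bonds, this step stands with steps that start from two molecules, from a public data set, recomputed at one level, in which likewise a carbon-carbon bond forms, a carbon-nitrogen bond forms, a carbon-nitrogen bond breaks and a carbon-carbon double bond becomes a single bond. For the class it counts which bonds change and which of them share an atom, nothing else in the molecules; no member has more than 10 non-hydrogen atoms.

What are the two molecules? One is an enamine. Its double bond joins C8 and C3. C8 bears a methyl group and a hydrogen; C3 bears a methyl group and an amino group. The other is an amidine. Its carbon C6 bears a methyl group, the amino nitrogen N2 and, by a double bond, an imine nitrogen with one hydrogen.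

Which atoms of the two molecules become bonded? C6-C8 forms, between the amidine carbon and the enamine carbon that bears the hydrogen. N2-C3 forms, between the amino nitrogen of the amidine and the enamine carbon that bears the amino group. C6-N2 breaks, and C3-C8 drops to a single bond.

What do the reacting atoms make at the saddle point? C6, C8, C3 and N2 stand in a ring of four atoms there.

What is new in the product? C6 bears C8 in the place of N2. C8 is now a saturated carbon that bears C6, C3, its methyl group and its hydrogen. C3 carries two amino groups, one of them N2, beside its methyl group and C8.

The two barriers are taken from the separated molecules; one level serves throughout, B3LYP-D3(BJ)/def2-SVP, for geometries and harmonic frequencies too; free energies are for ideal gases at 1 atm each, 298.15 K; in this class two molecules meet at the saddle point. To reach a free energy of activation the electronic barrier is corrected for zero-point energy, for thermal enthalpy and, through minus the temperature times its change, for entropy. A correction of +16.0 kcal/mol leads from this step's barrier of 51.0 kcal/mol in electronic energy to 67.0 kcal/mol in free energy. +16.2 kcal/mol is the entropy term by itself: where two molecules moved and turned freely, one unit does so at the saddle point, and the rest has become vibration. The class is counted over 210 steps: their median correction is +14.1 kcal/mol, and four in five of them fall between +12.6 kcal/mol and +15.5 kcal/mol; the step told here lies over that range. To estimate a further step of this class, add 14.1 kcal/mol to its electronic barrier and expect to be within 1.5 kcal/mol, as for at least four in five counted steps. On this step the rule predicts 65.1 kcal/mol, the calculation finds 67.0 kcal/mol, 1.9 kcal/mol away, outside the margin.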